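Question: how high is the barrier for the splitting of `O=c1o[nH]o1` into `O=C=O` and `N=O`, and how does that number depend on the level at which the energy is evaluated?

Answer. The reactant, with labels `O=[c:8]1[o:5][nH:6][o:4]1`, is a ring of four atoms as drawn: the carbon C8, the oxygens O5 and O4, and the nitrogen N6. C8 carries an oxygen outside the ring through a double bond and is joined inside the ring to both O5 and O4. N6 carries one hydrogen and is likewise joined to both ring oxygens. The products tell which bonds must go. Carbon dioxide keeps C8, its outer oxygen and O4; the other fragment keeps O5, N6 and the hydrogen. So the ring is divided across two opposite sides. The bond N6-O4 breaks and the bond C8-O5 breaks. What remains on each side is a bond drawn as a double bond in the products: N6-O5 gains double-bond character, and C8-O4 gains double-bond character. No atom outside these four takes part, and at the saddle point the reacting atoms form a ring of four atoms.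

Two things are open. How much energy must be put in to reach that saddle point? And by how much does the answer differ when the energy is taken at another level on the same optimised structures?

An energy needs its convention stated, which is this: the level is B3LYP-D3(BJ)/def2-SVP in the gas phase and the energies are given in electronic energy, unless something else is named; a barrier is counted from the minimum at the reactant end of the path.

For the climb itself the calculation gives a barrier of 29.9 kcal/mol in electronic energy above the minimum at the reactant end of the path at B3LYP-D3(BJ)/def2-SVP in the gas phase. The two ends of the path are separated by a -32.4 kcal/mol reaction energy in electronic energy between the minima at the two ends of the path at B3LYP-D3(BJ)/def2-SVP in the gas phase.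

Next comes the same method with its dispersion term left off, where the single points yield a barrier of 30.2 kcal/mol in electronic energy above the minimum at the reactant end of the path at B3LYP/def2-SVP//B3LYP-D3(BJ)/def2-SVP in the gas phase. Here going from B3LYP-D3(BJ)/def2-SVP to B3LYP/def2-SVP//B3LYP-D3(BJ)/def2-SVP, in electronic energy in the gas phase, moves the barrier, counted from the minimum at the reactant end of the path, by 0.3 kcal/mol, which counts as about the same. The accompanying result for the whole step is a -32.5 kcal/mol reaction energy in electronic energy between the minima at the two ends of the path at B3LYP/def2-SVP//B3LYP-D3(BJ)/def2-SVP in the gas phase.

The third level brings a barrier of 38.7 kcal/mol in electronic energy above the minimum at the reactant end of the path at M06-2X/def2-TZVP//B3LYP-D3(BJ)/def2-SVP in the gas phase. In this case going from B3LYP-D3(BJ)/def2-SVP to M06-2X/def2-TZVP//B3LYP-D3(BJ)/def2-SVP, in electronic energy in the gas phase, raises the barrier, counted from the minimum at the reactant end of the path, by 8.7 kcal/mol. For the step from end to end it has a -29.3 kcal/mol reaction energy in electronic energy between the minima at the two ends of the path at M06-2X/def2-TZVP//B3LYP-D3(BJ)/def2-SVP in the gas phase.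

The fourth level finds a barrier of 35.4 kcal/mol in electronic energy above the minimum at the reactant end of the path at ωB97M-V/def2-TZVP//B3LYP-D3(BJ)/def2-SVP in the gas phase, along with a -29.2 kcal/mol reaction energy in electronic energy between the minima at the two ends of the path at ωB97M-V/def2-TZVP//B3LYP-D3(BJ)/def2-SVP in the gas phase. Against the level of the geometry, going from B3LYP-D3(BJ)/def2-SVP to ωB97M-V/def2-TZVP//B3LYP-D3(BJ)/def2-SVP, in electronic energy in the gas phase, raises the barrier, counted from the minimum at the reactant end of the path, by 5.5 kcal/mol.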